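The groups on and next to the reacting atoms can be read from the reaction as drawn: `COC(=O)C[N+:1](=[CH2:5])[O-:9].NC(=O)[CH:8]=[CH2:6]>>COC(=O)C[N:1]1[CH2:5][CH2:6][C@@H:8](C(N)=O)[O:9]1`. As drawn, from left to right, this step is a 1,3-dipolar cycloaddition of a nitrone to an alkene. The nitrone `[CH2:5]=[N+:1]([O-:9])CC(=O)OC` has a formal positive charge on N1. N1 is double-bonded to the unsubstituted methylene carbon C5 and singly bonded to O9, which bears a formal negative charge; its third substituent is a methylene group bearing a methyl ester. The alkene `[CH2:6]=[CH:8]C(N)=O` is acrylamide: C6 is its terminal methylene carbon, and C8 bears one hydrogen and the carbamoyl group. The product `COC(=O)C[N:1]1[CH2:5][CH2:6][C@@H:8](C(N)=O)[O:9]1` is a saturated five-membered ring made up of N1, C5, C6, C8 and O9. Two bonds are new on the product side: C5-C6 joins the methylene end of the nitrone to the methylene end of the alkene, and O9-C8 joins the nitrone oxygen to the carbon bearing the carbamoyl group. C5-N1 drops to a single bond, and C6-C8 drops to a single bond. The product is drawn neutral, with the formal charges on N1 and O9 gone. In the product, C8 is a stereocentre drawn as one configuration, with bonds to O9, C6, the carbamoyl group and one hydrogen. Both levels are run on one set of geometries, from B3LYP-D3(BJ)/def2-SVP; the energies are electronic, in the gas phase; each reaction energy is taken between the separate, relaxed molecules of the two sides. At M06-2X/def2-TZVP this step's reaction energy is -40.5 kcal/mol; at ωB97M-V/def2-TZVP it is -41.2 kcal/mol: the reaction energy shifts by -0.7 kcal/mol. Within the class, over 482 counted steps, the shift has its median at -1.6 kcal/mol; -2.5 kcal/mol to -0.8 kcal/mol holds eight of ten; among those counted, this step lies over that span. As to a further step of the class, its reaction energy at M06-2X/def2-TZVP less 1.6 kcal/mol stands for the one at ωB97M-V/def2-TZVP; the margin is 0.9 kcal/mol, as far as that span reaches from the median; the margin tells how well the one level can stand in for the other in this class, not how accurate either is. Applied to this step, the rule turns -40.5 kcal/mol into -42.1 kcal/mol (less 1.6 kcal/mol), where ωB97M-V/def2-TZVP gives -41.2 kcal/mol; 0.9 kcal/mol apart, inside the margin; a step beyond the span's end nearer the median can still lie inside the margin, which is the span's longer side.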